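Let us put the reactant on the board, `C[C:9]12C[CH:5]3CC(N1)[C:2]2(O)[O:7]3`, and read off what sits on the four atoms that matter. C9 is a carbon without hydrogen: it carries a methyl group, the ring nitrogen, a methylene carbon and C2. C2 carries a hydroxyl group, the ring oxygen O7, C9 and the methine carbon next to nitrogen. O7 bridges from C2 to C5, and C5 is a methine flanked by two methylene groups, one of which is the same methylene that sits on C9. So C9, C2, O7 and C5 are the four reacting atoms, and at the saddle point they make a ring of four.

Now the product, `C[C:9]12C[CH:5]1CC([C:2](O)=[O:7])N2`. C9-C2 breaks and C5-O7 breaks, while C9-C5 forms. With the methylene between them, C9 and C5 close a three-membered ring. C2-O7 rises to a double bond, so C2, with its hydroxyl group, becomes a carboxylic acid carbon hanging on the methine beside nitrogen. In the product C2 and C9 are no longer bonded.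

What would one say from the drawings alone? The forecaster reasoned that the hydroxyl lone pair could feed into C2 as C9-C2 stretches, and that the developing carbonyl with O7 should add to that push. It reasoned that negative character on C9 would be poorly stabilised, and that a cation on C5 would be unattractive as well. The forecaster concluded that O7 should leave C5 in concert with the arrival of C9. Both breaking bonds were expected to be stretched to a similar absolute length. The forecaster argued that the carbon-oxygen bond is the shorter one in the reactant, so its bond order should have fallen further. On the cost, the forecaster thought that breaking two sigma bonds through a tight four-atom cycle while making a cyclopropane should be expensive.

We turn to the geometry of the saddle point, where the calculation gives C9-C2 at 1.91 Å and C5-O7 at 2.50 Å and C9-C5 at 2.24 Å at the transition state. On the carbon-carbon bond that breaks: the forecast of 2.10 Å for C9-C2 came out 0.19 Å too long. On the carbon-oxygen bond that breaks: the forecast of 2.05 Å for C5-O7 came out 0.45 Å too short.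

How far has each bond come there? A word on the yardstick: charges are IAO charges and bond orders are Wiberg bond orders in the IAO basis, at B3LYP-D3(BJ)/def2-SVP on the data set's geometries. For the two breaking bonds the calculation gives that C9-C2 has made 41% of its change in bond order at the transition state, and C5-O7 has made 83% of its change in bond order. On these two bonds: the blind forecast that C5-O7 would be further along than C9-C2 at the transition state holds: C5-O7 is further along than C9-C2 at the transition state. And the new ring bond? Here C9-C5 has made 17% of its change in bond order at the transition state, and C5-O7 is further along than C9-C5 at the transition state. What has the oxygen done with the pair it takes from C5? The calculation finds a C2-O7 bond order of 1.46 at the transition state, alongside O7 with a charge of -0.57 e and C2 with a charge of 0.46 e. The two carbons that are to be joined show C9 with a charge of 0.01 e and C5 with a charge of 0.07 e. Averaged over the set, the three forming and breaking bonds have made 47% of their change in bond order on average, and this is a central transition state.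

Only now do we ask how high this sits. The convention for what comes next: unless something else is named, an energy here is an electronic energy at B3LYP-D3/TZVP in the gas phase, and a barrier is counted from the reactant as the data set optimised it on its own. The RGD1 data set gives the energies, at B3LYP-D3/TZVP; ours, on the set's geometries, are the bond orders and charges, at B3LYP-D3(BJ)/def2-SVP; the set assigned the saddle point to this reaction with a trained classifier, and it reports no path followed from it at a DFT level. The data set lists this step in the opposite direction: the side told here as the reactant is the one that it lists as the product, and the barrier told here is counted from the data set's own energies of the saddle point and of that side. For the climb the calculation gives a 67.4 kcal/mol barrier in electronic energy at B3LYP-D3/TZVP in the gas phase (above the reactant as the data set optimised it on its own). On that height: the blind forecast of 48.0 kcal/mol for the barrier in electronic energy at B3LYP-D3/TZVP in the gas phase (above the reactant as the data set optimised it on its own) came out 19.4 kcal/mol too low. How do the two sides compare? The calculation gives a reaction energy of -17.2 kcal/mol in electronic energy at B3LYP-D3/TZVP in the gas phase (between the molecules of the two sides, each as the data set optimised it on its own). For the way back from the cyclopropane acid, the calculation gives a reverse barrier in electronic energy at B3LYP-D3/TZVP in the gas phase (above the product as the data set optimised it on its own) that comes to 84.6 kcal/mol.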